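Look first at what sits on and next to the reacting atoms in the reaction as drawn: `CS[C:2](=O)[O:4]/[CH:1]=[CH:9]\[CH:3]=[N:5]\C>>CS[C:2](=O)[N:5](C)/[CH:3]=[CH:9]\[CH:1]=[O:4]`. The step drawn here, read from left to right, is a 1,5-shift of an acyl group from oxygen to nitrogen. On the left, C2 is a carbonyl carbon with three neighbours: its own doubly bonded oxygen, a sulfur that carries a methyl group, and O4. The carbon-sulfur bond and the carbonyl group on C2 stay as drawn on both sides. O4 links C2 to a chain of four further atoms. C1 and C9 share a carbon-carbon double bond, C9 is joined to C3 by a single bond, and C3 is the carbon of an imine whose nitrogen, N5, carries a methyl group. C1, C9 and C3 each bear one hydrogen and no other substituent. The double bond between C1 and C9 is drawn cis, with O4 and C3 on the same side. Across the imine double bond, the methyl group on N5 and C9 stand on opposite sides. The reactant holds no ring: O4, C1, C9, C3 and N5 make an open chain with C2 on its oxygen end.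

Six bonds change. N5-C2 forms and O4-C2 breaks. C3-C9 rises to a double bond, and C1-O4 rises to a double bond. N5-C3 drops to a single bond, and C9-C1 drops to a single bond. In the product, `CS[C:2](=O)[N:5](C)/[CH:3]=[CH:9]\[CH:1]=[O:4]`, N5 bears the methyl group, C2 and C3, and O4 is the oxygen of an aldehyde at C1. The new double bond between C3 and C9 is drawn cis, with N5 and C1 on the same side.

Counted from the reactant at its lowest located minimum: electronic energies, gas phase, geometries from B3LYP-D3(BJ)/def2-SVP throughout. Between M06-2X/def2-TZVP and ωB97M-V/def2-TZVP this step's barrier moves by -0.7 kcal/mol: from 15.5 kcal/mol to 14.8 kcal/mol. That move has a median of -0.8 kcal/mol in its class (64 steps computed alike) and runs from -1.8 kcal/mol to -0.5 kcal/mol in eight of ten: this step lies inside that span. For a next step of this class computed alike: add the class's median to the barrier at M06-2X/def2-TZVP and allow for 1.0 kcal/mol: so near the sum came to the barrier at ωB97M-V/def2-TZVP in eight of ten or more of these steps. Tried on this step: 14.7 kcal/mol expected, 14.8 kcal/mol found at ωB97M-V/def2-TZVP: off by 0.1 kcal/mol, inside the allowance.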